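`CC(C)(C)[C@H:7]1[CH:2]=[CH:1][CH2:3][O:6][C:9]1=O>>CC(C)(C)/[CH:7]=[CH:2]\[CH:1]=[CH2:3].O=[C:9]=[O:6]`

`O=[C:9]1[O:6][CH2:3][CH:1]=[CH:2][C@H:7]1c1ccncc1>>O=[C:9]=[O:6].c1cc(/[CH:7]=[CH:2]\[CH:1]=[CH2:3])ccn1`

One class holds both reactions shown: taken from left to right as drawn, either one is a retro-hetero-Diels-Alder loss of carbon dioxide from a 3,6-dihydro-2-pyranone to a diene.

Apart from the opposite configuration at C7, which does not affect the energies, one thing separates the two drawings: the tert-butyl member has a tert-butyl group on C7, and the 4-pyridyl member has a 4-pyridyl group on that same carbon. The rest of this account goes for both reactions. On the left stands one molecule, a six-membered ring. Its ring atoms run C7, C2, C1, C3, O6, C9, with a double bond between C2 and C1 and a carbonyl oxygen on C9. On the right stand two molecules: an open-chain diene and carbon dioxide. Two bonds break, C7-C9 and C3-O6, and the ring is open. C7-C2 rises to a double bond, and C1-C3 rises to a double bond. C2-C1 drops to a single bond, so the diene runs C7, C2, C1, C3. O6-C9 rises to a double bond, so C9 with its two oxygens is the carbon dioxide. The changed group sits directly on C7, an atom whose bonds change. On the left, C7 is the ring carbon bonded to C9 and C2. On the right, C7 is one end of the diene, and C3 is the methylene end at the other.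

The four numbers rest on the structures optimised in the gas phase; which member has the lower, that is the more negative, reaction energy is said only for differences above 1.0 kcal/mol; the four reaction energies are electronic energies, computed at B3LYP-D3(BJ)/def2-SVP; one definition serves both members: right-hand side less left-hand side, taken between the separate, relaxed molecules of the two sides.

For the reaction energy in the gas phase the calculation returns 4.5 kcal/mol for the tert-butyl member and -2.2 kcal/mol for the 4-pyridyl member; the 4-pyridyl member's reaction energy is the lower of the two, by 6.7 kcal/mol.

In a conductor-like polarizable continuum model of acetonitrile the tert-butyl member shows a reaction energy of 7.6 kcal/mol, the 4-pyridyl member one of 0.7 kcal/mol; the two differ by 6.9 kcal/mol, with the 4-pyridyl member the lower.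

The difference, the 4-pyridyl member's reaction energy less the tert-butyl member's, is itself a reaction energy: that of a formal exchange, the 4-pyridyl member's reaction run forwards and the tert-butyl member's run backwards.

On going from the gas phase to the conductor-like model of acetonitrile the reaction energy of the tert-butyl member shifts by +3.1 kcal/mol, the one of the 4-pyridyl member by +2.9 kcal/mol; the difference between the two changes by 0.2 kcal/mol, from -6.7 kcal/mol to -6.9 kcal/mol.

Within the class (300 counted pairs from 247 reactions), by size, reaction energies shift by 3.2 kcal/mol in the median and differences change by 0.5 kcal/mol; eight in ten differences change by no more than 1.0 kcal/mol; a lower member can be named in the gas phase in 215 pairs: in the conductor-like model of acetonitrile the same member is lower in 198, the other in 1, and the call is too close in 16; this pair is part of that count.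

Looking ahead to the next pair of this class, estimate the difference in the conductor-like model of acetonitrile by the one in the gas phase; eight times out of ten the two lie within 1.0 kcal/mol; in 198 of the 215 ranked pairs the lower member stays the same; for a single reaction energy the median shift is 3.2 kcal/mol, two times the difference's 0.5 kcal/mol or more; whether the continuum model is right in itself, these counts do not say.

For this pair the rule is off by 0.2 kcal/mol, a miss within the 1.0 kcal/mol that covers eight pairs in ten; in the gas phase as in the conductor-like model of acetonitrile, the lower reaction energy belongs to the 4-pyridyl member.

How often such an estimate holds was counted on some computed cases of the class; for further cases it may hold less often.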